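The starting molecule is an open-chain dienone: a terminal methylene carbon is doubly bonded to a carbon that bears an acetyl group, and the chain runs on to a methyl-substituted alkene whose end carbon bears an amino group. The product is an allene with an amino ketone at its side.

`C=[C:1]([C:2](C)=O)/[C:4](C)=[CH:7]\N>>C=[C:1]=[C:4](C)[CH:7](N)[C:2](C)=O`

The acetyl group changes its place of attachment: C2-C7 forms and C2-C1 breaks.

In e, and in the order reactant end of the path, transition state, product end, the labelled atoms bear these IAO charges, at B3LYP-D3(BJ)/def2-SVP: C2 0.37, 0.37, 0.38; C1 -0.03, -0.12, 0.00; C4 -0.08, 0.04, -0.02; C7 -0.03, -0.10, -0.03. C4 is the methyl-bearing carbon of the amino-substituted alkene, placed between C1 and C7, and the largest shift toward positive charge among the labelled atoms on the way to the transition state is C4's: 0.12 e. Signs left aside, there is more charge on the labelled atoms at the transition state than at the reactant end of the path or at the product end.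

Once more in the order reactant end of the path, transition state, product end, the bonds that change have these Wiberg orders (IAO basis, at B3LYP-D3(BJ)/def2-SVP): C2-C7 0.01, 0.30, 0.92; C2-C1 1.00, 0.31, 0.02; C1-C4 1.02, 1.25, 1.86; C4-C7 1.73, 1.21, 0.96. C2 is the carbonyl carbon of the acetyl group, and both C2-C1 and C2-C7 end at it; in the four-membered ring of reacting atoms at the transition state, among the bonds that form or break the one furthest along at the transition state is C2-C1, which breaks, at 71% of its change in bond order; the one least far along is C2-C7, which forms, at 31%. A synchronicity of 1 would mean that the bonds that form or break (C2-C7 and C2-C1) have all gone through the same share of their change in bond order at the transition state; it is 0.61, and the bonds that only change their order are not counted in it. C4 is drawn with one single and one double bond to its labelled neighbours on either side of the reaction arrow; the double bond is C4-C7 in the dienone and C1-C4 in the allene. The Wiberg orders of an atom's own changing bonds, summed at the reactant end of the path, then at the transition state, then at the product end: C4 (C1-C4 and C4-C7): 2.75, 2.46, 2.82, with its lowest value at the transition state. For the transfer of the acetyl group from C1 to C7 the calculation gives a 78.3 kcal/mol barrier in electronic energy above the minimum at the reactant end of the path at ωB97M-V/def2-TZVP//B3LYP-D3(BJ)/def2-SVP in the gas phase.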